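Question: how does `C=C/C(C)=C(/C)N` close to `CC1=CC[C@@]1(C)N`, where on the path does the transition state lie, and how high is the barrier?

Begin with the groups on the reacting atoms, as labelled in `C/[C:2]([CH:9]=[CH2:5])=[C:4](\C)N>>C[C:2]1=[CH:9][CH2:5][C@@:4]1(C)N`. C4 carries a methyl group and an amino group. C2, its neighbour, carries a methyl group. C9 bears one hydrogen, and C5 is the methylene end of the chain. The four carbons run C5, C9, C2, C4 in a row, so joining the two ends gives a ring of four atoms. In the drawn structures C4-C5 forms, C4-C2 drops to a single bond, C2-C9 rises to a double bond, and C9-C5 drops to a single bond. C4 ends with four different neighbours and becomes a stereocentre.

What would one expect from these structures alone? The forecaster pictured a closure of the four-carbon chain in which the two ends turn in the same sense. It reasoned that a four-membered ring with one double bond would replace an open chain with two, so that the closure should cost energy. The forecaster concluded that the transition state should therefore come late. The forecaster argued that the barrier would have to exceed that cost, and it thought that the fully substituted C4 would add something on top. The forecaster thought that the amino group would lose its link to the chain as C4 changes, and that its help to the closure would be limited. It expected a smooth passage with no intermediate.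

Now follow the path from the reactant end. Two conventions come in here: what follows is electronic energy at B3LYP-D3(BJ)/def2-SVP in the gas phase wherever nothing else is named, with each barrier counted from the minimum at the reactant end of the path, and the charges are IAO charges and the bond orders are of Wiberg's kind, in the IAO basis.

The thing to watch is the distance between the two ends of the chain. At the start of the bond changes, the calculation gives this position: 2% into the stretch of the path in which the bonds change, the electronic energy at B3LYP-D3(BJ)/def2-SVP in the gas phase stands at 29.4 kcal/mol above the minimum at the reactant end of the path; C4-C5 is 2.69 Å long (bond order 0.12).

Next, look at the same contact at the top of the profile. There, 51% into that stretch the energy stands at 45.8 kcal/mol; C4-C5 is 2.27 Å long (bond order 0.49). On the place of the top, the transition state comes at 51% of the stretch of the path in which the bonds change. On the position: the blind forecast that the transition state would be late does not hold: judged by how far the bond changes have come, the transition state is central.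

On the shape of the path: the forecast that the path would run in one stage holds: the path has a single stage.

How high is the climb? The calculation gives a 45.8 kcal/mol barrier in electronic energy above the minimum at the reactant end of the path at B3LYP-D3(BJ)/def2-SVP in the gas phase. With the second functional on the same geometry it gives a 47.0 kcal/mol barrier in electronic energy above the minimum at the reactant end of the path at ωB97M-V/def2-TZVP//B3LYP-D3(BJ)/def2-SVP in the gas phase. On the height: the blind forecast of 43.0 kcal/mol for the barrier in electronic energy above the minimum at the reactant end of the path at B3LYP-D3(BJ)/def2-SVP in the gas phase came out 2.8 kcal/mol too low.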